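`O(CC)C(=O)[C:5](=[CH2:9])CC(F)(C(=O)OCC)F.C[C:8](C)C`

Two bonds concern this step, C9-C8 and C9-C5, in `O(CC)C(=O)[C:5](=[CH2:9])CC(F)(C(=O)OCC)F.C[C:8](C)C>>C(F)(F)(C[C:5]([CH2:9][C:8](C)(C)C)C(OCC)=O)C(OCC)=O`. C9-C8 forms between the tert-butyl radical and the substrate, and C9-C5 turns into a single bond. Nothing breaks in the drawing.

What happens here is an attack of a carbon radical on the methylene end of an alkene that bears a carbonyl group.

What sits on the reacting atoms? C8 is the radical carbon of the tert-butyl radical and carries three methyl groups. C9 is the methylene end of the substrate, with two hydrogens and its double bond to C5. C5 carries an ethyl ester group and a methylene link to the carbon with two fluorines, and that carbon bears the second ester group. In the product the radical centre is C5, next to its ester group, and C9 has become a methylene link between C5 and C8.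

How long is the new bond at the transition state, and how much has the alkene bond stretched there?

The new bond shows C9-C8 of length 2.36 Å at the transition state, against C9-C8 measuring 1.56 Å at the path's product end.

For the alkene bond the computation gives C9-C5 at 1.33 Å in the path's first minimum, C9-C5 measuring 1.35 Å in the transition structure and C9-C5 measuring 1.49 Å at the end of the path.

What does this transition state cost in energy? For the energies, counting starts at the complex of both partners, with gas-phase free energy (Grimme's treatment of low modes, at 298 K and 1 atm). Geometries and energies were produced by OrbMol v2, a neural network potential. The calculation shows a barrier of 3.0 kcal/mol. Only one starting arrangement and conformer of the partners was followed.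

And where does the step finish, with C5 as the radical centre? It comes out with a reaction energy of -22.7 kcal/mol, from start to end of the path. The potential was built to copy ωB97M-V/def2-TZVPD.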